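Which bonds have to be made and which broken, by their atom labels, in `C=[C:5]=[N:6]C.C[CH2:8][CH3:2]>>C[CH:8]=[CH2:2].C=[CH:5][NH:6]C`?

A carbon-hydrogen bond forms, a hydrogen-nitrogen bond forms, two carbon-hydrogen bonds break, a carbon-carbon single bond becomes a double bond and a carbon-nitrogen double bond becomes a single bond: this step and the other members of its class, steps that start from two molecules, taken from a public data set and computed anew, share this pattern of bonds. For the class it counts which bonds change and which of them share an atom, nothing else in the molecules; no member has more than 9 non-hydrogen atoms.

H8 passes from C8 to C5, and H2 from C2 to N6. H8-C5 and H2-N6 form; C8-H8 and C2-H2 break.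

Which atoms give and take these hydrogens? One molecule is propane. C8 is its central carbon, bearing H8, another hydrogen and a methyl group. C2 is a terminal methyl carbon bonded to C8, bearing H2 and two other hydrogens. The other molecule is a ketenimine with a methyl group on nitrogen. C5 is the central atom of its cumulated chain, doubly bonded to a terminal methylene and to N6, and it bears no hydrogen. N6 bears the methyl group and no hydrogen.

What becomes of the bonds between the heavy atoms? C8-C2 rises to a double bond, and N6-C5 drops to a single bond. At the saddle point the reacting atoms form a ring of six atoms.

What comes out? One product is propene, in which C8 now bears one hydrogen beside its methyl group and C2 is a methylene end. The other is an enamine, in which C5 now bears the former H8 and N6 bears the former H2 beside its methyl group.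

Counted from the separated molecules: electronic energies, gas phase, geometries from B3LYP-D3(BJ)/def2-SVP throughout.

From B3LYP/def2-SVP to B3LYP-D3(BJ)/def2-SVP this step's barrier goes from 49.9 kcal/mol to 44.2 kcal/mol: by -5.7 kcal/mol. In its class, 54 steps computed alike, the same change comes to -5.8 kcal/mol in the median and to between -6.6 kcal/mol and -4.8 kcal/mol in eight of ten: this step lies inside that span. The barrier at B3LYP-D3(BJ)/def2-SVP of a next step computed alike is estimated by its barrier at B3LYP/def2-SVP with the class's median added, give or take 1.0 kcal/mol: eight of ten or more of the counted steps lay inside. This step's own barriers, 49.9 kcal/mol at B3LYP/def2-SVP and 44.2 kcal/mol at B3LYP-D3(BJ)/def2-SVP, differ by 5.7 kcal/mol; the class's median added gives a sum of 44.1 kcal/mol, 0.1 kcal/mol away: within the allowance. This step is itself among the 54 steps counted.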